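In `CC[C:6](C)=[N+:5]=[N-:2].C[C:9]#[CH:7]>>CC[C@@:6]1(C)[N:5]=[N:2][CH:7]=[C:9]1C` you have two bonds to make, C6-C9 and N2-C7. The step drawn here, read from left to right, is a 1,3-dipolar cycloaddition of a diazo compound to an alkyne. What stands on the left? One molecule is the diazo compound, a chain of C6, N5 and N2, with the formal plus charge on N5 and the formal minus charge on N2. The other is the alkyne, with its triple bond between C9 and C7. And on the right? A single molecule, a five-membered ring of C6, N5, N2, C7 and C9, with neither nitrogen charged. What goes? No atom leaves: C6-N5 drops to a single bond, and C9-C7, triple in the alkyne, is a double bond in the ring. What sits at the new bonds? C6 bears a methyl and an ethyl group, and the product draws it as a stereocentre; C9 bears a methyl group, C7 a hydrogen. The two levels differ in how the energy is computed, not in the structures: the geometries are those of B3LYP-D3(BJ)/def2-SVP; electronic energies in the gas phase are used throughout; reaction energies are differences between the separate, relaxed molecules of the two sides. At M06-2X/def2-TZVP this step's reaction energy is -54.8 kcal/mol; at ωB97M-V/def2-TZVP it is -59.8 kcal/mol; that is a shift of -5.0 kcal/mol. Among the 479 steps counted for this class, the median shift is -5.3 kcal/mol, with eight of ten between -6.2 kcal/mol and -4.4 kcal/mol; this step is among those counted and lies inside that span. With a further step of this class in hand, the estimate of the reaction energy at ωB97M-V/def2-TZVP is the value at M06-2X/def2-TZVP less 5.3 kcal/mol, allowing 0.9 kcal/mol (how far that span reaches from its median); the margin tells how well the one level can stand in for the other in this class, not how accurate either is. This step by the rule: -54.8 kcal/mol less 5.3 kcal/mol comes to -60.1 kcal/mol; the value computed at ωB97M-V/def2-TZVP is -59.8 kcal/mol, 0.3 kcal/mol away, inside the margin.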